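`C[C@H:6]1[CH:8]=[C:5](C2CC2)[CH2:4][C:9]1=[O:2]`

Take C6-C9 and C4-C9 in `C[C@H:6]1[CH:8]=[C:5](C2CC2)[CH2:4][C:9]1=[O:2]>>C/[CH:6]=[CH:8]/[C:5](C1CC1)=[CH2:4].[C-:9]#[O+:2]`: which bonds have to be made here, and which broken? As drawn, from left to right, this step is a cheletropic loss of carbon monoxide from a cyclic ketone to a diene. Start on the left of the arrow, where you have one molecule, a ketone built on a five-membered ring. Walk round it from the carbonyl carbon C9, which has a double bond to O2: next comes C6, then C8, C5 and C4, and C4 is joined back to C9. What sits on these atoms? C6 carries a methyl group and one hydrogen and is a stereocentre as drawn, C8 carries one hydrogen, C5 carries a cyclopropyl group, and C4 carries two hydrogens. And on the right? You get two molecules. One is carbon monoxide, with a formal minus charge on C9 and a formal plus charge on O2. The other is an open-chain diene, with the methyl group on C6, the cyclopropyl group on C5, and C4 as a methylene end. Now the bonds: C6-C9 and C4-C9 break, and no two atoms that stand apart on the left are bonded on the right. C9-O2, double on the left, is a triple bond on the right. C8-C5 drops to a single bond, while C6-C8 and C5-C4 each rise to a double bond. Across C6-C8, you see the methyl group and C5 drawn trans. Electronic energies in the gas phase are used throughout; only the level of the energy changes: the geometries are those of B3LYP-D3(BJ)/def2-SVP; a reaction energy is the difference between the separate, relaxed molecules of the two sides. This step's reaction energy reads 25.4 kcal/mol at B3LYP/def2-SVP and 29.1 kcal/mol at B3LYP-D3(BJ)/def2-SVP; the shift is +3.7 kcal/mol. Over 454 counted steps of this class, the median shift is +3.7 kcal/mol, with eight of ten between +2.7 kcal/mol and +4.2 kcal/mol; among those counted, this step lies inside that span. For a further step of this class, its reaction energy at B3LYP/def2-SVP plus 3.7 kcal/mol stands for the one at B3LYP-D3(BJ)/def2-SVP, give or take 1.0 kcal/mol (how far the span above reaches from its median); it is the shift's spread that the margin measures: how near either level comes to the true value is another matter. Worked on this step, 25.4 kcal/mol plus 3.7 kcal/mol makes 29.1 kcal/mol: the value at B3LYP-D3(BJ)/def2-SVP, to the tenth. On the same geometries the more reliable ωB97M-V/def2-TZVP gives this step a reaction energy of +24.3 kcal/mol.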